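`[Pd+:6](<-[P:1](C)(C)C)(<-[P:3](C)(C)C)[CH2:2][CH2:5]c1ccc(o1)-c1cc(nc(-c2ccc(C)cc2)c1)-c1ccsc1`

Both sides of this step keep the furan on C5, the pyridine on that furan with its methylphenyl and thienyl groups, and the phosphorus ligands P1 and P3 on Pd6. We put the whole step on the board: `[Pd+:6](<-[P:1](C)(C)C)(<-[P:3](C)(C)C)[CH2:2][CH2:5]c1ccc(o1)-c1cc(nc(-c2ccc(C)cc2)c1)-c1ccsc1>>[PdH+:6]<-1(<-[P:3](C)(C)C)(<-[P:1](C)(C)C)<-[CH:5](c2oc(-c3cc(-c4ccc(C)cc4)nc(-c4ccsc4)c3)cc2)=[CH2:2]1`. What happens here is the loss of a beta hydrogen from a cationic palladium alkyl to the metal. As drawn, Pd6-H5 forms, and C5-H5 breaks; C5 joins Pd6 as part of the bound alkene. The source of the coordinates and energies is the neural network potential OrbMol v2. Around Pd6 we count P1, P3 and the carbon chain that begins at C2. At the start Pd6 carries two trimethylphosphine ligands. At the start H5 and C5 are held by Pd6 in an agostic contact that is not drawn. The complex bears a single positive charge overall, and no counterion was included. On Pd6, C2 lies opposite P3 at the start and the former H5 opposite P1 at the end; rearranged forms were not computed.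

Working from a note on the starting form, the drawing and the kind of step, with no number in hand, the forecaster reasoned that the side-on held carbon-hydrogen bond had already paid most of the cost of bringing H5 to Pd6, leaving only a short slide from C5 and a small barrier. It took the phosphines as strong donors that made Pd6 rich enough to push electrons into the carbon-hydrogen antibonding orbital, yet it counted a cost for the new hydride sitting roughly opposite P1 and for the alkene lying beside P1 in a crowded square plane. It judged that the furan on C5 helped twice, by steadying positive charge at C5 near the saddle and by conjugating with the new double bond. It treated the long aryl and pyridine tail as remote, and mistook it for a source of mild electronic donation, though the pyridine ring is an electron acceptor. Against these gains it weighed the substitution at C5, which it thought weakened the hold of the metal on the alkene through sterics, and the electron-rich arene, which it wrongly supposed competed with the metal for the alkene's electrons; such a ring in fact donates electrons to the alkene. On balance it placed the hydride-alkene product slightly uphill of the held start, in a shallow minimum. It pictured a fairly late saddle, with Pd6-H5 almost formed and C5-H5 well stretched.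

Turning to the calculation, we follow the bonds around H5 first, beginning with the one it leaves. C5-H5 goes from 1.17 Å in the reactant form to 1.69 Å in the transition structure. The guess of 1.50 Å for C5-H5 at the transition state was 0.19 Å too short. Pd6-H5 is 1.59 Å at the saddle point and 1.56 Å in the product form. The forecast of 1.61 Å for Pd6-H5 at the transition state ended up 0.02 Å too long. Next we watch the carbons C2 and C5 on the metal. Pd6-C5 goes from 2.37 Å in the reactant form to 2.29 Å at the saddle. Pd6-C2 is 2.03 Å in the reactant form, 2.14 Å in the transition structure and 2.31 Å in the product form. C2-C5 runs from 1.51 Å through 1.41 Å at the saddle to 1.37 Å. We turn now to the phosphorus atoms on Pd6. In the reactant form Pd6-P1 is 2.25 Å, at the saddle point 2.35 Å, in the product form 2.40 Å. Pd6-P3 is 2.38 Å in the reactant form, 2.31 Å at the saddle point and 2.25 Å in the product form. The angle P3-Pd6-H5 moves from 81° in the transition state to 70° in the product form. That leaves the energies for the last part of the board. OrbMol v2 imitates ωB97M-V/def2-TZVPD, and a small network taught at this level on similar steps corrected the electronic energies. Electronic energies hold no zero-point energy, while a hydrogen moves in this step. Barriers start from the starting form, as gas-phase electronic energy. We find a barrier of 5.8 kcal/mol. The path began from one starting conformer. The guess for the barrier, 5.0 kcal/mol, proved 0.8 kcal/mol too low. Counted from the start, the final form is 2.6 kcal/mol higher. On end minus start the forecaster offered 3.0 kcal/mol, which is 0.4 kcal/mol too high.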